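Take the two partners as drawn. Nitrous oxide, `[N-:8]=[N+:2]=[O:5]`, is a three-atom chain with N8 at one end, O5 at the other and N2 in the middle, and its formal charges sit on N8 and N2. Ethyl crotonate, `CCOC(=O)/[CH:6]=[CH:1]/C`, has its double bond between C1 and C6. The ethoxycarbonyl group sits on C6 and the methyl group sits on C1, and each of these two carbons keeps one hydrogen. The two ends of the chain are different atoms, so the alkene can be met in two ways.

One way puts the ester-bearing carbon on nitrogen: `[N-:8]=[N+:2]=[O:5].CCOC(=O)/[CH:6]=[CH:1]/C>>CCOC(=O)[C@@H:6]1[N:8]=[N:2][O:5][C@H:1]1C`. Here O5-C1 and N8-C6 form, and this is the ethoxycarbonyl-bearing carbon at nitrogen path. The other way turns the chain round: `[N-:8]=[N+:2]=[O:5].CCOC(=O)/[CH:6]=[CH:1]/C>>CCOC(=O)[C@H:6]1[O:5][N:2]=[N:8][C@@H:1]1C`. Here O5-C6 and N8-C1 form, and this is the ethoxycarbonyl-bearing carbon at oxygen path. Each path makes one carbon-oxygen bond and one carbon-nitrogen bond, and the difference lies in which alkene carbon goes to which end. On either path C1-C6 drops to a single bond and O5-N2 drops to a single bond. Each product is a ring of five atoms holding C1, C6, O5, N2 and N8.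

The forecaster reasoned that N8 would be the nucleophilic end of nitrous oxide and O5 the electrophilic end, a premise that is probably mistaken, as the oxygen is usually the nucleophilic end and the terminal nitrogen the electrophilic one. The forecaster reasoned that the ester group would pull electron density away from C1. It reasoned that C1 would be the electrophilic carbon of the alkene, and that C6 would best carry developing negative charge. From its premise about nitrous oxide, the forecaster argued that N8 on C1 with O5 on C6 would be the matched pairing. It thought that N8 on C6 with O5 on C1 would be mismatched. The forecaster expected that the ethoxycarbonyl-bearing carbon at oxygen path would have the lower barrier, and it guessed a size for the gap.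

Unless something else is named, an energy here is an electronic energy at ωB97M-V/def2-TZVP on geometries from B3LYP-D3(BJ)/def2-SVP in the gas phase and a barrier is counted from the separated molecules. The barriers come up now. The blind forecast that the ethoxycarbonyl-bearing carbon at oxygen path would have the lower barrier does not hold: the barrier in electronic energy above the separated molecules at ωB97M-V/def2-TZVP//B3LYP-D3(BJ)/def2-SVP in the gas phase on the ethoxycarbonyl-bearing carbon at oxygen path, 29.9 kcal/mol, is higher than that on the ethoxycarbonyl-bearing carbon at nitrogen path, 27.8 kcal/mol. The blind forecast of 3.0 kcal/mol for the gap by which the ethoxycarbonyl-bearing carbon at oxygen path would lie below the other, both barriers taken in electronic energy above the separated molecules at ωB97M-V/def2-TZVP//B3LYP-D3(BJ)/def2-SVP in the gas phase, came out 5.1 kcal/mol too large.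

In the calculation, the barrier in electronic energy above the separated molecules at ωB97M-V/def2-TZVP//B3LYP-D3(BJ)/def2-SVP in the gas phase of the ethoxycarbonyl-bearing carbon at nitrogen path lies 2.1 kcal/mol below that of the ethoxycarbonyl-bearing carbon at oxygen path. The ethoxycarbonyl-bearing carbon at nitrogen path is favoured over the ethoxycarbonyl-bearing carbon at oxygen path, of the paths computed.

The two products are next. The reaction energy in electronic energy between the separate, relaxed molecules of the two sides at ωB97M-V/def2-TZVP//B3LYP-D3(BJ)/def2-SVP in the gas phase on the ethoxycarbonyl-bearing carbon at oxygen path, -7.7 kcal/mol, and that on the ethoxycarbonyl-bearing carbon at nitrogen path, -8.1 kcal/mol, are about the same.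

That leaves the transition states themselves. Both have the reacting atoms in a ring of five atoms, and in both the carbonyl group on C6 is s-cis. The charges are IAO charges and the bond orders are of Wiberg's kind, in the IAO basis, at B3LYP-D3(BJ)/def2-SVP. The transition state is central in both paths. The two paths are about the same in the mean share of their change in bond order that the two forming bonds have made, the charge on O5 and the charge on N8, all at the transition state.

What differs between the paths is the synchronicity. The synchronicity at the transition state of the ethoxycarbonyl-bearing carbon at oxygen path, 0.83, is smaller than that at the transition state of the ethoxycarbonyl-bearing carbon at nitrogen path, 0.97.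

The two alkene carbons differ as well. The transition state with O5 on C6 has -0.13 e on C6 at the transition state of the ethoxycarbonyl-bearing carbon at oxygen path and -0.08 e on C1. The transition state with N8 on C6 has -0.19 e on C6 at the transition state of the ethoxycarbonyl-bearing carbon at nitrogen path and -0.02 e on C1.

One more pair of barriers remains. The barrier in electronic energy above the separated molecules at B3LYP-D3(BJ)/def2-SVP in the gas phase on the ethoxycarbonyl-bearing carbon at oxygen path, 24.8 kcal/mol, is higher than that on the ethoxycarbonyl-bearing carbon at nitrogen path, 23.3 kcal/mol.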